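`C/[N:6]=[CH:7]/[O:9][c:2]1ccc(C2CCC2)cn1`

Start with what you can read off the drawing, atom by atom. What sits on N6? A methyl group, and a double bond to C7. C7 carries one hydrogen and a single bond to O9. O9 in turn links C7 to C2, and C2 is a carbon of a pyridine ring, right beside the ring nitrogen. On the ring atom opposite C2 sits a cyclobutyl group.

Here is the step as drawn: `C/[N:6]=[CH:7]/[O:9][c:2]1ccc(C2CCC2)cn1>>C[N:6]([CH:7]=[O:9])[c:2]1ccc(C2CCC2)cn1`.

As drawn, from left to right, this step is a Chapman rearrangement.

Compare the two sides and you can name the changes: C2-N6 forms and C2-O9 breaks, while O9-C7 rises to a double bond and C7-N6 drops to a single bond.

What would you predict from the structures alone? The forecaster reasoned that the lone pair of N6 would attack C2 and that O9 would leave as the carbonyl developed. From that picture the forecaster concluded that C2-N6 would change before C2-O9. The forecaster assumed that C2 would be electron-poor and that the ring nitrogen beside it would take up the incoming charge. The forecaster judged that C2 bridging between O9 and N6 would still keep the barrier high, even with a product expected to lie below the reactant. The forecaster expected a transition state roughly midway between the two sides, and it expected a path in one continuous stage.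

Now for the numbers: the level is B3LYP-D3(BJ)/def2-SVP in the gas phase, the energies are given in electronic energy and a barrier is counted from the minimum at the reactant end of the path, unless something else is named. Throughout, the charges are IAO charges and the bond orders are of Wiberg's kind, in the IAO basis.

Watch C2 between N6 and O9 on the climb, where 26% of the way along the stretch of the path in which the bonds change, the electronic energy at B3LYP-D3(BJ)/def2-SVP in the gas phase lies 36.8 kcal/mol above the minimum at the reactant end of the path; C2-N6 measures 1.96 Å (bond order 0.31), C2-O9 measures 1.63 Å (0.68).

Where does the transition state lie? The transition state is reached at 36% of the stretch of the path in which the bonds change. The blind forecast that the transition state would be central holds: at the transition state the two forming and breaking bonds stand, on average, at 45% of their change in bond order; under 40% counts as early and over 60% as late, so it is central; the per cent of the stretch measures something else, the place on the way.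

Do the bonds at the migrating carbon change at once or one after the other? At the transition state, C2-O9 and C2-N6 are about equally far along. The blind forecast that C2-N6 would change before C2-O9 along the path stays open: the calculation does not settle it. The forecast that the path would run in one stage holds: along the path the bonds change in one stage.

How high is the transition state, then? With the energy recomputed on the same geometry, the calculation gives a barrier that comes to 41.4 kcal/mol above the minimum at the reactant end of the path, in electronic energy at ωB97M-V/def2-TZVP//B3LYP-D3(BJ)/def2-SVP in the gas phase. The path itself carries a barrier that comes to 39.7 kcal/mol above the minimum at the reactant end of the path, in electronic energy at B3LYP-D3(BJ)/def2-SVP in the gas phase. The blind forecast of 32.0 kcal/mol for the barrier in electronic energy above the minimum at the reactant end of the path at B3LYP-D3(BJ)/def2-SVP in the gas phase lies 7.7 kcal/mol under the calculated value.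

Turn back now to C2-N6 and C2-O9 on the other side of the transition state, where 76% of the way along the stretch of the path in which the bonds change, the electronic energy at B3LYP-D3(BJ)/def2-SVP in the gas phase lies 5.0 kcal/mol above the minimum at the reactant end of the path; C2-N6 measures 1.51 Å (bond order 0.91), C2-O9 measures 2.22 Å (0.05). The path goes on beyond the point at 76% of that stretch: the energy there is still 29.9 kcal/mol above the minimum at the product end of the path. The calculation arrives at a reaction energy of -24.9 kcal/mol between the minima at the two ends of the path, in electronic energy at B3LYP-D3(BJ)/def2-SVP in the gas phase.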